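Which bonds change in the reaction `CO[CH:1]=[C:5]=O.FC(F)(F)c1cccc([CH:2]=[O:3])c1>>CO[C@H:1]1[C:5](=O)[O:3][C@@H:2]1c1cccc(C(F)(F)F)c1`, and what barrier does the calculation give for this step?

A methoxy group sits directly on C1 of `CO[CH:1]=[C:5]=O`, and C1 also bears one hydrogen. C1 is double-bonded to C5, and C5 carries a second double bond, to the terminal oxygen, so C5 bears no hydrogen and no carbon substituent beyond C1. In `FC(F)(F)c1cccc([CH:2]=[O:3])c1`, C2 is the aldehyde carbon: it bears one hydrogen and a benzene ring, and it is double-bonded to O3. That benzene ring carries a trifluoromethyl group in the meta position relative to C2.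

The step drawn here, read from left to right, is a [2+2] cycloaddition of a ketene with a carbonyl compound to a beta-lactone.

Four atoms take part: C1 and C5 from the ketene, C2 and O3 from the aldehyde. The new bond C1-C2 forms between the methoxy-bearing carbon and the aldehyde carbon. The new bond C5-O3 forms between C5 of the ketene and the aldehyde oxygen. C1-C5 drops to a single bond, and C2-O3 drops to a single bond. The double bond from C5 to its terminal oxygen stands in the product as drawn in the ketene, and the methoxy group, the benzene ring and the trifluoromethyl group stand unchanged.

The product `CO[C@H:1]1[C:5](=O)[O:3][C@@H:2]1c1cccc(C(F)(F)F)c1` holds a new four-membered ring of three carbons and one oxygen. In it C1 bears the methoxy group and a hydrogen, C2 bears the substituted benzene ring and a hydrogen, and C5 is the lactone carbonyl carbon. C1 and C2 are stereocentres, each drawn with a defined configuration.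

Counted from the separated molecules: electronic energies, gas phase, geometries from B3LYP-D3(BJ)/def2-SVP throughout. 12.7 kcal/mol at M06-2X/def2-TZVP, 12.3 kcal/mol at ωB97M-V/def2-TZVP: this step's barrier moves by -0.4 kcal/mol between the two. For that change the class's median is -0.9 kcal/mol over 357 steps computed alike; eight of ten lie between -1.3 kcal/mol and 0.0 kcal/mol; this step lies inside that span. For a next step of this class computed alike: add the class's median to the barrier at M06-2X/def2-TZVP and allow for 0.9 kcal/mol: so near the sum came to the barrier at ωB97M-V/def2-TZVP in eight of ten or more of these steps. For this step too the sum came within the allowance: 11.8 kcal/mol, 0.5 kcal/mol from its barrier at ωB97M-V/def2-TZVP.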